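`N#Cc1cccc(-c2ccc(-[c:4]3[n:8][s:2][c:1](=O)[o:3]3)cc2)c1`

Note to self: read the drawing first. C4 carries the biphenyl unit, with a cyano group on the far ring. C1 carries the carbonyl oxygen and sits between S2 and O3, and N8 links C4 to S2 in the five-membered ring. The reaction as drawn: `N#Cc1cccc(-c2ccc(-[c:4]3[n:8][s:2][c:1](=O)[o:3]3)cc2)c1>>N#Cc1cccc(-c2ccc([C:4]#[N+:8][S-:2])cc2)c1.O=[C:1]=[O:3]`.

The step drawn here, read from left to right, is a loss of carbon dioxide from a 1,3,4-oxathiazol-2-one to a nitrile sulfide.

C4-O3 and S2-C1 break, and no new bond forms. C1, O3 and the carbonyl oxygen end up in carbon dioxide. The drawn nitrile sulfide has C4 triple bonded to N8, with a positive charge on N8 and a negative charge on S2.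

The forecaster expected one transition state and one stage for this ring split. The forecaster reasoned that S2-C1 was the weaker and longer of the two breaking bonds. The forecaster argued that the carbonyl oxygen could take up electron density and that the soft sulfur could carry negative charge on to N8. The forecaster judged C4-O3 to be a stronger bond whose full rupture would wait for the carbon-nitrogen triple bond to develop. It concluded that S2-C1 would change earlier along the path. The forecaster reasoned that the nitrile sulfide was a high-energy dipole, so the transition state should lie roughly in the middle of the path. The forecaster inferred the height of the barrier from ring fragmentations that need heating but proceed cleanly.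

Conventions for these notes: unless something else is named, an energy here is an electronic energy at B3LYP-D3(BJ)/def2-SVP in the gas phase, and a barrier is counted from the minimum at the reactant end of the path. By bond order is meant the Wiberg bond order in the IAO basis, by charge the IAO charge.

The two bonds to watch are C4-O3 and S2-C1: at 27% of the stretch of the path in which the bonds change the electronic energy at B3LYP-D3(BJ)/def2-SVP in the gas phase is 26.6 kcal/mol above the minimum at the reactant end of the path, with C4-O3 at 1.78 Å (bond order 0.61), S2-C1 at 2.02 Å (0.76).

Where does the transition state lie? The transition state lies at 49% of the stretch of the path in which the bonds change. The blind forecast that the transition state would be central does not hold: judged by how far the bond changes have come, the transition state is late.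

In the calculation, that saddle point carries a barrier in electronic energy above the minimum at the reactant end of the path at B3LYP-D3(BJ)/def2-SVP in the gas phase that comes to 34.1 kcal/mol. Beside it stands a barrier in electronic energy above the minimum at the reactant end of the path at ωB97M-V/def2-TZVP//B3LYP-D3(BJ)/def2-SVP in the gas phase that comes to 41.9 kcal/mol. On the height of the climb, the blind forecast of 31.0 kcal/mol for the barrier in electronic energy above the minimum at the reactant end of the path at B3LYP-D3(BJ)/def2-SVP in the gas phase was 3.1 kcal/mol too low.

Do C4-O3 and S2-C1 change together, or one after the other? The blind forecast that S2-C1 would change before C4-O3 along the path does not hold: along the path S2-C1 lags behind C4-O3. In numbers, C4-O3 reaches half of its change at 33% of the stretch of the path in which the bonds change, and S2-C1 reaches half of its change at 48% of that stretch. The blind forecast that the path would run in one stage holds: along the path the bonds change in one stage.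

Now C4-O3 and S2-C1 once more: at 100% of the stretch of the path in which the bonds change the electronic energy at B3LYP-D3(BJ)/def2-SVP in the gas phase is 19.2 kcal/mol above the minimum at the reactant end of the path, with C4-O3 at 2.49 Å (bond order 0.02), S2-C1 at 2.72 Å (0.10).

The point at 100% of that stretch is not the path's end: its energy stands 10.6 kcal/mol above the minimum at the product end of the path. The calculation gives an 8.6 kcal/mol reaction energy in electronic energy between the minima at the two ends of the path at B3LYP-D3(BJ)/def2-SVP in the gas phase. On the same geometries the more reliable ωB97M-V/def2-TZVP gives this step a reaction energy of +17.7 kcal/mol.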